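The forecaster saw the drawn structures and the bonds that change; it saw no number of the calculation. The step as drawn is `O=C1CC[N+:6](=[CH2:5])[N-:8]1.COB(OC)[C:4]#[CH:3]>>COB(OC)[C:4]1=[CH:3][CH2:5][N:6]2CCC(=O)[N:8]21`. As drawn, from left to right, this step is a 1,3-dipolar cycloaddition of an azomethine imine to an alkyne. Partner A is `[CH2:5]=[N+:6]1CCC(=O)[N-:8]1`, which bears C5, N6 and N8, and partner B is `[CH:3]#[C:4]B(OC)OC`, which bears C3 and C4.

What can be read off without any calculation? In partner A, C5 is a methylene carbon double-bonded to N6, which carries the formal plus charge. N8 carries the formal minus charge and is bound to N6 and to the carbonyl carbon of the ring. In partner B, C3 is the terminal carbon of the triple bond, and C4 bears the boron atom with its two methoxy groups. Two bonds form, C5-C3 and N8-C4. C5-N6 drops to a single bond, and C3-C4 drops from a triple to a double bond.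

What would the drawing alone suggest about the barrier? The forecaster reasoned, mistakenly, that the empty orbital on boron should make C4 the electrophilic carbon of the alkyne; such a π acceptor in fact makes the far carbon, C3, the electrophilic one. On the forecaster's mistaken premise, C3 should be the more electron-rich end, and N8 should bond to C4. The forecaster reasoned that the boron group would narrow the frontier gap of the alkyne and keep the electronic barrier modest. The forecaster thought that the amide delocalization at N8 would cost some reactivity. It argued that the entropy lost when two molecules join would add a penalty.

And the geometry? The forecaster expected both forming bonds to be still long at the saddle point. It expected C5-C3 to be slightly shorter owing to the electrophilic methylene carbon. It expected N8-C4 to be a little longer because of the boron group at C4. Still on its mistaken premise about the alkyne, the forecaster reasoned that charge-matched pairs should keep the two bond formations balanced. It judged that the saddle point should sit roughly midway along the path.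

What has to be fixed before an energy means anything? The level is ωB97M-V/def2-TZVP//B3LYP-D3(BJ)/def2-SVP in the gas phase, the energies are given in free energy (harmonic, 1 atm) and a barrier is counted from the separated molecules, unless something else is named. Across the whole step the calculation gives a reaction energy of -36.6 kcal/mol at ωB97M-V/def2-TZVP//B3LYP-D3(BJ)/def2-SVP in the gas phase, in free energy (harmonic, 1 atm), between the separate, relaxed molecules of the two sides. How high is the climb to the saddle point? With the saddle point and the minima on both sides kept as optimised at B3LYP-D3(BJ)/def2-SVP, the barrier in free energy (harmonic, 1 atm) above the separated molecules in the gas phase comes to 12.9 kcal/mol at B3LYP-D3(BJ)/def2-SVP, 21.9 kcal/mol at B3LYP/6-31G(d), 18.6 kcal/mol at B3LYP-D3(BJ)/def2-TZVP, 15.4 kcal/mol at M06-2X/6-31G(d) and 19.4 kcal/mol at ωB97M-V/def2-TZVP. The blind forecast of 23.0 kcal/mol for the barrier in free energy (harmonic, 1 atm) above the separated molecules at ωB97M-V/def2-TZVP//B3LYP-D3(BJ)/def2-SVP in the gas phase lies 3.6 kcal/mol over the calculated value.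

Where do the atoms stand at that point? The optimised structure has C5-C3 at 2.03 Å at the transition state. The forecast of 2.28 Å for C5-C3 is 0.25 Å longer than the calculated value. The same geometry has N8-C4 at 2.56 Å. The forecast of 2.35 Å for N8-C4 is 0.21 Å shorter than the calculated value. What are these distances to be measured against? The path closes with C5-C3 at 1.51 Å at the product end of the path and N8-C4 at 1.40 Å.

How much bond is there at the saddle point, and has charge moved? The charges are IAO charges and the bond orders are of Wiberg's kind, in the IAO basis, at B3LYP-D3(BJ)/def2-SVP. The saddle point carries C5-C3 with a bond order of 0.43 at the transition state and N8-C4 with a bond order of 0.18. Beside them stand C5-N6 with a bond order of 1.35 and C3-C4 with a bond order of 2.47. Between the molecules, partner A has given up 0.06 e of charge at the transition state, and partner B has taken up 0.06 e of charge at the transition state.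

Does the path pause on the way? Along the path the bonds change in one stage. What share of the change has been made at the saddle point? C5-C3 stands at 41% of its change in bond order at the transition state, and N8-C4 stands at 16% of its change in bond order. The two bond formations are thus less balanced than the forecaster expected. On average the two forming bonds stand at 29% of their change in bond order. The blind forecast that the transition state would be central does not hold: this is an early transition state.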